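`CC(C)(C)[CH2:4][C:3](=O)[CH:6]=[N+:9]=[N-:7]>>CC(C)(C)[CH2:4][CH:6]=[C:3]=O.[N:9]#[N:7]`

`Cl[CH2:4][C:3]([CH:6]=[N+:9]=[N-:7])=[O:5]>>[N:7]#[N:9].Cl[CH2:4][CH:6]=[C:3]=[O:5]`

As drawn, from left to right, either reaction is a Wolff rearrangement.

What stays the same in the tert-butyl member and the chloro member is the reacting core. Each starting molecule is a diazo ketone. Its carbonyl carbon C3 holds the oxygen and two carbon neighbours: the methylene carbon C4 on one side and the diazo carbon C6 on the other. C6 carries one hydrogen and the nitrogen chain N9 and N7, with a positive formal charge on N9 and a negative one on N7.

The drawn changes are alike in both members. C4-C3 breaks, C4-C6 forms as a new bond, and C6-N9 breaks. C3-C6 rises to a double bond, and N9-N7 rises to a triple bond.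

The one group that differs sits directly on C4: a tert-butyl group in the tert-butyl member, a chlorine atom in the chloro member. C4 is one of the reacting atoms. Its group stays attached to it throughout, as drawn.

Each member gives two products. One is a ketene, in which C3 is double-bonded to both its oxygen and C6, while C6 bears one hydrogen and C4 with its group. The other is dinitrogen, made up of N9 and N7.

The level B3LYP-D3(BJ)/def2-SVP and the gas phase apply to every barrier here; one set of geometries, from B3LYP-D3(BJ)/def2-SVP, serves both kinds of energy, and the harmonic frequencies come from there too; gaps of 1.0 kcal/mol or less are left uncalled; the two barriers have the same kind of zero: the reactant at its lowest located minimum; zero-point-corrected means that the zero-point energy of the harmonic vibrations is added to the electronic energy.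

In electronic energy the calculation gives 43.7 kcal/mol for the tert-butyl member and 49.0 kcal/mol for the chloro member; between the two lies a gap of 5.3 kcal/mol, the tert-butyl member being the lower.

The barriers in the zero-point-corrected energy are 39.8 kcal/mol for the tert-butyl member and 45.2 kcal/mol for the chloro member; the tert-butyl member's is the lower by 5.4 kcal/mol.

The tert-butyl member's barrier moves by -3.9 kcal/mol from electronic energy to the zero-point-corrected energy, the chloro member's by -3.8 kcal/mol; with its sign, as the chloro member's barrier less the tert-butyl member's, the gap reads +5.3 kcal/mol and then +5.4 kcal/mol: a move of 0.1 kcal/mol.

Over 135 counted pairs, made of 108 reactions of this class, a gap moves by 0.2 kcal/mol in the median where a barrier moves by 3.7 kcal/mol (sizes alone), and by 0.4 kcal/mol or less in eight pairs of ten; where the gap is called in electronic energy, in 64 pairs, the order holds in the zero-point-corrected energy in 54, turns in none and is too close to call in 10; this pair is among those counted.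

Should a further pair of this class come up, carry the gap over from electronic energy to the zero-point-corrected energy unchanged and allow 0.4 kcal/mol, which covers eight cases of ten; the barriers themselves move at least twice as far: 3.7 kcal/mol in the median against 0.2 kcal/mol; what is counted is what the change of the kind of energy does to a pair's gap, not the error of the harmonic treatment.

The gap of this pair moves by 0.1 kcal/mol, which lies within the 0.4 kcal/mol that covers eight cases of ten; the tert-butyl member has the lower barrier in electronic energy and in the zero-point-corrected energy alike: the order holds.

How often such an estimate holds was counted on some computed cases of the class; for further cases it may hold less often.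

The electronic barriers are better taken from ωB97M-V/def2-TZVP, which on the same geometries gives 33.4 kcal/mol for the tert-butyl member and 38.0 kcal/mol for the chloro member.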